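Question: in the fragmentation `N[C:4](O)(O)[C:1](O)(O)[OH:8]>>O[C:1](O)=[O:8].N[CH:4](O)O`, how do the charges on the named atoms and the orders of the changing bonds run from one end of the path through the transition state to the other?

The starting molecule is a chain of two carbon atoms joined by a single bond. One carbon bears an amino group and two hydroxyl groups, the other bears three hydroxyl groups. The products as drawn are carbonic acid and a one-carbon molecule with an amino group, two hydroxyl groups and a new hydrogen on carbon. In the list of changes, C1-C4 breaks, O8-H8 breaks and C4-H8 forms. The reacting atoms form a ring of four atoms at the transition state. In the calculation, at the product end of the path the product molecules lie side by side in one complex.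

Reactant end of the path, transition state, product end: in that order, the named atoms' IAO charges, at B3LYP-D3(BJ)/def2-SVP, in e: H8 0.35, 0.34, 0.10; O8 -0.53, -0.60, -0.48; C1 0.54, 0.64, 0.66; C4 0.46, 0.26, 0.38.

C4 is the carbon that bears the amino group and two hydroxyl groups; in the starting molecule it is bonded to the carbon with three hydroxyl groups, and in the product it holds the hydrogen that came from one of them. For this atom the computed charges show that C4 is more negative at the transition state than at either end of the path: by 0.20 e than at the reactant end, by 0.12 e than at the product end.

Bond by bond, the Wiberg order (IAO basis, at B3LYP-D3(BJ)/def2-SVP) at these three places: C4-H8 0.00, 0.25, 0.90; O8-H8 0.83, 0.34, 0.00; C1-C4 0.87, 0.27, 0.00; C1-O8 0.98, 1.15, 1.74.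

C1-C4 is the single bond between the two carbon atoms of the chain, and C4-H8 is the bond from the amino-bearing carbon to the hydrogen that sits on a hydroxyl oxygen in the starting molecule. The bond orders show that at the transition state C1-C4, which breaks, has gone through 69% of its change in bond order, the most among the bonds that form or break, and C4-H8, which forms, through 28%, the least. A synchronicity of 1 would mean that the bonds that form or break (C4-H8, O8-H8 and C1-C4) have all gone through the same share of their change in bond order at the transition state; it is 0.77, and the bonds that only change their order are not counted in it.

The amino-bearing carbon is an end of the carbon-carbon bond of the chain and also the carbon end of the new bond to hydrogen: C1-C4 and C4-H8 meet at C4.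

For the passage of the hydroxyl hydrogen across the four-membered ring to carbon, with release of carbonic acid, the calculation gives an 84.6 kcal/mol barrier in electronic energy above the minimum at the reactant end of the path at ωB97M-V/def2-TZVP//B3LYP-D3(BJ)/def2-SVP in the gas phase.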